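I begin where the forecaster began. It saw the structures and the bonds that change. It saw no number of the calculation. I put the reaction down as drawn: `O(C)C(=O)c1ccc(cc1)CN1C(CC[C@H]1Cn1cncc1[C@@:1]([O-:4])(OC)[NH2+:11]CCC)=O.[nH:5]1cccc[c:9]1=[O:3]>>c1cc(ccc1C(=O)OC)CN1C(=O)CC[C@H]1Cn1cncc1[C@@:1]([OH:4])(OC)[NH:11]CCC.[c:9]1([OH:3])[n:5]cccc1`

The step is a proton relay by way of 2-pyridone which converts a zwitterionic tetrahedral adduct into the neutral one.

I read the left side first. In the substrate, C1 bears four groups: O4, N11, a methoxy group and a five-membered ring with two nitrogens. O4 carries a formal negative charge. N11 carries a formal positive charge, and H11 is one of its protons. The pyridone is a six-membered ring. N5 bears H5, and its neighbour C9 bears O3.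

Now the right side. In the products, the former H5 sits on O4 and the former H11 sits on O3. N11 is neutral, and N5 bears no proton. Two bonds form: O4-H5 and H11-O3. Two bonds break: N11-H11 and N5-H5. That much is fixed by the drawing.

Next comes the forecaster's reasoning. The forecaster reasoned that separated charges on nearby atoms would be very costly. It pictured the pyridone holding both charges in a cyclic array. It assumed that the heavy atoms would sit close and need small reorganisation. The barrier should therefore be just the cost of moving protons across short contacts.

Then it turned to the shape of the transition state. The forecaster judged O4 to be the stronger driving partner. It expected H5 near the middle between N5 and O4. It reasoned that H5 should lie slightly past the midpoint because oxygen should bind it more tightly. It expected a stretched N5-H5 bond and a formed O4-H5 bond.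

Now I go to the calculation. OrbMol v2 (a neural network potential) provided the coordinates and energies. Barriers count from the minimum at the start of the path, in gas-phase electronic energy, if nothing else is said; at the reactant end the molecules form one complex.

I want the height first. The climb comes out as a 4.3 kcal/mol barrier. The blind forecast of 2.5 kcal/mol for the barrier came out 1.8 kcal/mol too low. The barrier comes from a single initial conformer.

I note the energy of the whole step and move on. The step comes with a -5.1 kcal/mol reaction energy, between the two end minima, where the products lie together as one complex.

Now the geometry. I fix the outer pictures before I look at the transition state. The reactant side has N11-H11 measuring 1.04 Å at the path's reactant end and an N5-H5 distance of 1.05 Å in the path's first minimum. The product side has O4-H5 at 0.98 Å in the path's last minimum and an H11-O3 distance of 1.00 Å at the product end.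

I need one definition for the next numbers. Bond orders are of Wiberg's kind, taken from GFN2-xTB.

I take H11 now. The saddle point shows N11-H11 measuring 1.11 Å in the transition structure and an H11-O3 distance of 1.46 Å in the transition state. Its two bonds there come with N11-H11 with a bond order of 0.67 and H11-O3 with a bond order of 0.21.

Next I check the heavy atoms. Around C1, the saddle point has C1-O4 with a bond order of 1.11 and C1-N11 with a bond order of 0.80. In the ring of the pyridone, I find O3-C9 with a bond order of 1.37.

That leaves H5. Its two bonds at the transition state come with N5-H5 with a bond order of 0.38 and O4-H5 with a bond order of 0.49.

I look at the nitrogen side. The computed structure shows an N5-H5 separation of 1.33 Å at the saddle. The forecast of 1.30 Å for N5-H5 was 0.03 Å too short. N11-H11 at the saddle point, 1.11 Å, is shorter than N5-H5, 1.33 Å.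

I look at the oxygen side. Here the saddle point has an O4-H5 separation of 1.17 Å in the transition structure. The guess of 1.19 Å for O4-H5 ended up 0.02 Å too long. The potential was fitted to ωB97M-V with def2-TZVPD. To agree with DFT on steps of this kind, the energy of the saddle point was lowered by three tenths of a kcal/mol.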